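Look at what sits on the reacting atoms in `CCC[C:1]1=[CH:6][C@@:3](C)([C:7](C)=O)[CH:4]=[CH:8]1>>CCC[C:1]1=[CH:8][C@H:4]([C:7](C)=O)[C:3](C)=[CH:6]1`. C3 carries a methyl group and an acetyl group, and C7 is the carbonyl carbon of that acetyl group. The ring neighbours of C3, namely C4 and C6, each carry a hydrogen, and the propyl chain stands on C1, next to C6. What has to happen to get from left to right? The acetyl group moves from C3 to C4: C7-C4 forms and C7-C3 breaks. Now read the ring bonds: C3-C6 rises to a double bond and C8-C1 rises to a double bond, whereas C4-C8 drops to a single bond and C1-C6 drops to a single bond. As drawn, from left to right, this step is a [1,5]-sigmatropic shift of an acyl group around a cyclopentadiene ring.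

What is open? You want to know how high the saddle point between these two structures lies, which end of the step lies lower, and how far those numbers differ from one level to another. The saddle point and the minima on both sides were optimised at B3LYP-D3(BJ)/def2-SVP. Unless something else is named, an energy here is an electronic energy at B3LYP-D3(BJ)/def2-SVP in the gas phase and a barrier is counted from the reactant at its lowest located minimum. So how high is the climb? The calculation gives the step a barrier that comes to 25.8 kcal/mol above the reactant at its lowest located minimum, in electronic energy at B3LYP-D3(BJ)/def2-SVP in the gas phase. And the two ends? Between them the calculation places a reaction energy of -3.0 kcal/mol between the reactant and the product, each at its lowest located minimum, in electronic energy at B3LYP-D3(BJ)/def2-SVP in the gas phase.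

Now keep those optimised structures and take single points at other levels. Stay on the same basis set and change the functional: what do you get? The computed step now has a barrier that comes to 25.2 kcal/mol above the reactant at its lowest located minimum, in electronic energy at PBE0-D3(BJ)/def2-SVP//B3LYP-D3(BJ)/def2-SVP in the gas phase. Its two ends are separated by a reaction energy of -3.1 kcal/mol between the reactant and the product, each at its lowest located minimum, in electronic energy at PBE0-D3(BJ)/def2-SVP//B3LYP-D3(BJ)/def2-SVP in the gas phase. What is the shift against the geometry's own level? Set against B3LYP-D3(BJ)/def2-SVP, PBE0-D3(BJ)/def2-SVP//B3LYP-D3(BJ)/def2-SVP moves the barrier, counted from the reactant at its lowest located minimum, by 0.6 kcal/mol: the two values count as about the same; both barriers are in electronic energy in the gas phase.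

Next, change the functional and the basis set at once. What comes out this time? The computed step has a barrier that comes to 29.0 kcal/mol above the reactant at its lowest located minimum, in electronic energy at ωB97X-D/def2-TZVP//B3LYP-D3(BJ)/def2-SVP in the gas phase. Its two ends are separated by a reaction energy of -3.3 kcal/mol between the reactant and the product, each at its lowest located minimum, in electronic energy at ωB97X-D/def2-TZVP//B3LYP-D3(BJ)/def2-SVP in the gas phase. And the shift? Set against B3LYP-D3(BJ)/def2-SVP, ωB97X-D/def2-TZVP//B3LYP-D3(BJ)/def2-SVP raises the barrier, counted from the reactant at its lowest located minimum, by 3.2 kcal/mol; both barriers are in electronic energy in the gas phase.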